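`CO[C:8](C(=[OH+])/[CH:6]=[CH:5]/C(C)(C)C)=[CH2:2]`

A methoxy group sits on C8 and a tert-butyl group on C5 in the reaction as drawn: `CO[C:8](C(=[OH+])/[CH:6]=[CH:5]/C(C)(C)C)=[CH2:2]>>CO[C+:8]1C(O)=[CH:6][C@@H:5](C(C)(C)C)[CH2:2]1`. The step drawn here, read from left to right, is a Nazarov cyclisation.

What is the reactant? It holds an open chain of five carbons: C2, C8, a carbonyl carbon, C6 and C5. The carbonyl carbon stands in the middle of this chain, and its oxygen carries one hydrogen and the formal positive charge. Two carbon-carbon double bonds flank that carbon, C2-C8 on one side and C6-C5 on the other.

What sits on each of these carbons? C2 is a terminal methylene carbon, with two hydrogens and no other group. C8 carries the methoxy group and no hydrogen. C6 carries one hydrogen. C5 carries one hydrogen and the tert-butyl group. Across C6-C5, the tert-butyl group and the carbonyl carbon are drawn trans.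

Which bonds change? The two ends of the chain meet, and the new bond C2-C5 forms. C2-C8 drops to a single bond, and C6-C5 drops to a single bond. The product holds the same atoms as the reactant.

What is new in the product? A five-membered ring now contains C2, C5, C6, the former carbonyl carbon and C8. The former carbonyl carbon bears a hydroxyl group and a double bond to C6. The formal positive charge stands on C8, next to its methoxy group. C2 is a ring methylene carbon, and C5 is a stereocentre, drawn as one configuration.

The geometries come from B3LYP-D3(BJ)/def2-SVP; the barriers, electronic energies in the gas phase, count from the reactant at its lowest located minimum. This step's barrier reads 22.5 kcal/mol at B3LYP-D3(BJ)/def2-SVP and 21.7 kcal/mol at ωB97M-V/def2-TZVP, a move by -0.8 kcal/mol. That move has a median of -1.2 kcal/mol in its class (130 steps computed alike) and runs from -3.5 kcal/mol to +0.6 kcal/mol in eight of ten: this step lies inside that span. For a next step of this class computed alike: add the class's median to the barrier at B3LYP-D3(BJ)/def2-SVP and allow for 2.3 kcal/mol: in eight of ten or more of these steps the sum lay that near the barrier at ωB97M-V/def2-TZVP. For this step too the sum came within the allowance: 21.3 kcal/mol, 0.4 kcal/mol from its barrier at ωB97M-V/def2-TZVP; without the median added the miss is 0.8 kcal/mol; this step is one of the 130 steps counted.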